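Student: How high is the barrier when `CC(C)COC(=O)O` splits into `C=CC` and `OC1(O)CO1`, and how far off is someone who sees only the drawings?

Let us begin with what the forecaster could see, and what not. It had the structures of both sides, the list of bonds that change, and the method that was to be used. It had no energy, no length and no bond order from the calculation.

The drawings themselves say a good deal. Written with labels, the step is `C[CH:3]([CH3:7])[CH2:4]O[C:2](O)=[O:5]>>C[CH:3]=[CH2:7].O[C:2]1([OH:5])O[CH2:4]1`. Six atoms, namely H7, C7, C3, C4, C2 and O5, make up a ring at the transition state. H7 leaves the methyl carbon C7 and goes to the carbonyl oxygen O5. In the labels of the bonds, C7-H7 breaks and O5-H7 forms. C3-C4 breaks, which frees the three-carbon fragment as an alkene. C4-C2 forms, and with the ester oxygen that already joins C4 and C2 a three-membered ring closes. C2 ends up with two hydroxyl groups.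

Now the reasoning of the forecaster. The forecaster argued that a single bond between two saturated carbons would have to be broken with no stabilisation of a radical or ionic sort. It reasoned that the hydrogen would have to come from an unactivated methyl group. The forecaster thought that the new carbon-carbon bond would have to form at a carbon still planar and still partly doubly bonded to oxygen. The small ring with two oxygen groups on one carbon was expected to lie high above the reactant in energy. On the barrier, the forecaster concluded that it would be beyond thermal reach. Because the products were expected to lie so high, the forecaster inferred that the transition state should sit late on the path. It pictured the breaking carbon-carbon bond as largely gone, and it pictured the hydrogen as past the midpoint of its transfer. Both breaking bonds were therefore expected to be strongly stretched.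

Then the calculation, geometry before energy. At the start the calculation gives C3-C4 at 1.53 Å at the reactant end of the path and C7-H7 at 1.10 Å. At the saddle point it gives C4-C2 at 1.68 Å and O5-H7 at 1.35 Å and C3-C4 at 2.35 Å and C7-H7 at 1.26 Å at the transition state. For the bookkeeping of the bonds, the charges are IAO charges and the bond orders are of Wiberg's kind, in the IAO basis, at B3LYP-D3(BJ)/def2-SVP. By that measure C3-C4 has made 70% of its change in bond order at the transition state, and C7-H7 has made 44% of its change in bond order. For the two forming bonds, C4-C2 has made 64% of its change in bond order, and O5-H7 has made 39% of its change in bond order. Over the whole set, the four forming and breaking bonds have made 54% of their change in bond order on average. The calculation also gives a synchronicity of 0.84 at the transition state, and along the path the bonds change in one stage.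

Now the energies need a convention: barriers are counted from the minimum at the reactant end of the path; unless something else is named they are given in electronic energy, in the gas phase, at ωB97M-V/def2-TZVP//B3LYP-D3(BJ)/def2-SVP. For the products the calculation gives a reaction energy of 61.2 kcal/mol in electronic energy between the minima at the two ends of the path at ωB97M-V/def2-TZVP//B3LYP-D3(BJ)/def2-SVP in the gas phase. For the climb it gives a barrier of 108.1 kcal/mol in electronic energy above the minimum at the reactant end of the path at ωB97M-V/def2-TZVP//B3LYP-D3(BJ)/def2-SVP in the gas phase.

That leaves the items one by one. On the height: the blind forecast of 88.0 kcal/mol for the barrier in electronic energy above the minimum at the reactant end of the path at ωB97M-V/def2-TZVP//B3LYP-D3(BJ)/def2-SVP in the gas phase came out 20.1 kcal/mol too low. On the carbon-carbon bond that breaks: the blind forecast of 2.15 Å for C3-C4 at the transition state came out 0.20 Å too short. On the bond from carbon to the moving hydrogen: the forecast of 1.45 Å for C7-H7 came out 0.19 Å too long. On the place of the saddle point along the path: the blind forecast that the transition state would be late does not hold: this is a central transition state.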